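Student: Which bonds change in this step, and what sits at the atoms that react?

Tutor: Look at the groups on and next to the reacting atoms in the reaction as drawn: `C[Se@:6](=[O:2])[C@:4]1(c2c(F)c(F)c(F)c(F)c2F)CCC[CH2:7]1>>C[Se:6][OH:2].Fc1c(F)c(F)c([C:4]2=[CH:7]CCC2)c(F)c1F`. The step drawn here, read from left to right, is a selenoxide syn elimination. The reactant, `C[Se@](=O)C1(c2c(F)c(F)c(F)c(F)c2F)CCCC1`, is built on a five-membered carbon ring. One ring carbon, C4, carries two groups beyond its ring neighbours: the selenium atom Se6 and a phenyl ring with fluorine on all five of its free positions. Se6 bears a methyl group as well, and its oxygen O2 is drawn doubly bonded to it. Next to C4 in the ring stands C7, a methylene carbon, and H7 is one of its two hydrogens. Now the changes. H7 passes from C7 to O2: the H7-O2 bond forms and the H7-C7 bond breaks. The C4-Se6 bond breaks too. C7-C4 rises to a double bond, and Se6-O2 drops to a single bond. At the saddle point O2, Se6, C4, C7 and H7 form a ring of five atoms. One product, `C[Se:6][OH:2]`, is a selenium compound with a methyl group and a hydroxyl group on Se6. The other, `Fc1c(F)c(F)c([C:4]2=[CH:7]CCC2)c(F)c1F`, is a cyclopentene bearing the fluorinated phenyl ring at C4. A barrier is counted from the reactant at its lowest located minimum; nothing was optimised in a solvent model: the gas-phase geometries are kept, and the energy in such a model is computed on them as they are; all barriers rest on electronic energies from B3LYP-D3(BJ)/def2-SVP. This step has a barrier of 10.8 kcal/mol in the gas phase and one of 12.7 kcal/mol in a conductor-like polarizable continuum model of acetonitrile: the change of medium shifts the barrier by +1.9 kcal/mol. Across the 134 steps counted in this class, the same change of medium shifts the barrier by +2.1 kcal/mol in the median, and by +0.8 kcal/mol to +3.0 kcal/mol in eight of ten; this step is one of the counted; it lies within that span. When a further step of the class is taken up, the estimate of the barrier in the conductor-like model of acetonitrile is the value in the gas phase plus 2.1 kcal/mol, plus or minus 1.3 kcal/mol, the span's greatest distance from the median; what the margin covers is the shift's spread among the counted steps, not a model's error; the margin of this class is larger than half of its median shift (1.3 kcal/mol against 2.1 kcal/mol): in eight of ten counted steps the barrier shifts the same way, by +0.8 kcal/mol at one end and +3.0 kcal/mol at the other. With this step's own numbers the rule reads 10.8 kcal/mol plus 2.1 kcal/mol, or 12.9 kcal/mol; the barrier computed in the conductor-like model of acetonitrile is 12.7 kcal/mol, and that leaves 0.2 kcal/mol, inside the margin; without the 2.1 kcal/mol of the rule the gap is 1.9 kcal/mol. B3LYP-D3(BJ)/def2-SVP puts this step's gas-phase barrier too low: on the same geometries ωB97M-V/def2-TZVP gives 20.2 kcal/mol.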